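Right, class: in `[H]/N=[C:4]1\[O:1][CH2:7][C@@H:2]1O>>O[CH:2]=[CH2:7].N=[C:4]=[O:1]` you have two bonds to break, C2-C4 and C7-O1, and C2-C7 and O1-C4 each rise to a double bond. The bonds that change in this step: a carbon-carbon bond breaks, a carbon-oxygen bond breaks, a carbon-carbon single bond becomes a double bond and a carbon-oxygen single bond becomes a double bond; the members of its class, steps that start from one molecule, drawn from two public data sets and recomputed here, share this pattern. For the class it counts which bonds change and which of them share an atom, nothing else in the molecule; no member has more than 9 non-hydrogen atoms.

What are you looking at on the left? It is one neutral molecule built on a ring of four atoms, and the ring runs C4, O1, C7, C2 and back to C4. What does each ring atom carry? C4 has a double bond to a nitrogen outside the ring, and that nitrogen bears one hydrogen. O1 is the ring oxygen, bonded to C4 and C7. C7 is a methylene carbon with two hydrogens. C2 bears one hydrogen and a hydroxyl group, and it is the one stereocentre in the drawing.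

Where do the changing bonds lie? You will find all four of them in the ring. C2-C4 and C7-O1 are opposite edges and share no atom. C2-C7 shares C2 with C2-C4 and C7 with C7-O1, and O1-C4 shares O1 with C7-O1 and C4 with C2-C4.

What do you have on the right? There are two molecules. One is vinyl alcohol, with the hydroxyl group on C2 and a methylene end at C7. The other is isocyanic acid, in which C4 stands between the nitrogen and O1, doubly bonded to each.

In this class one molecule passes through the saddle point; its barriers here are measured from the minimum at the reactant end of the path, at B3LYP-D3(BJ)/def2-SVP, on that level's own geometries and harmonic frequencies, the gas ideal at 1 atm, 298.15 K. Three terms lead from the electronic barrier to the free energy of activation: zero-point energy, thermal enthalpy, and minus the temperature times the entropy, each as a change. -3.2 kcal/mol: that is the correction of this step, whose barrier is 46.6 kcal/mol in electronic energy and 43.4 kcal/mol in free energy. Taken alone the entropy term amounts to -0.1 kcal/mol; with one molecule, translation is kept and rotation nearly so, and what changes is vibration. -3.5 kcal/mol is the median correction over 90 of the class's steps, and -4.6 kcal/mol to -2.7 kcal/mol holds four in five of them; the step told here lies inside that range. Taking 3.5 kcal/mol off the electronic barrier of each of these steps gave the one in free energy to within 1.1 kcal/mol in at least four cases in five: the margin to keep. Tried on this step: 46.6 kcal/mol with 3.5 kcal/mol taken off comes to 43.1 kcal/mol; the calculation gives 43.4 kcal/mol: 0.3 kcal/mol off, inside the margin.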